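The diene `CO/[CH:5]=[CH:1]/[CH:3]=[CH2:7]` carries a methoxy group on C5, one of its two end carbons, and the other end, C7, is a methylene end. C1 and C3 lie between them, with C1 joined to C5 and C3 joined to C7. The aldehyde `CC(=O)OC[CH:2]=[O:4]` brings the carbon-oxygen double bond C2-O4; C2 bears one hydrogen and an acetoxymethyl group, and O4 bears nothing further.

Either end of the diene can bond to either end of the carbonyl group, which gives two pairings. In the meta pairing C7-C2 and C5-O4 form, as drawn in `CO/[CH:5]=[CH:1]/[CH:3]=[CH2:7].CC(=O)OC[CH:2]=[O:4]>>CO[C@@H:5]1[CH:1]=[CH:3][CH2:7][C@H:2](COC(C)=O)[O:4]1`. In the ortho pairing C5-C2 and C7-O4 form, as drawn in `CO/[CH:5]=[CH:1]/[CH:3]=[CH2:7].CC(=O)OC[CH:2]=[O:4]>>CO[C@H:5]1[CH:1]=[CH:3][CH2:7][O:4][C@H:2]1COC(C)=O`. On every path C3-C1 rises to a double bond. C7-C3 drops to a single bond, C1-C5 drops to a single bond and C2-O4 drops to a single bond. The reacting atoms form a ring of six atoms at each transition state. Each pairing goes by two names, endo and exo, with the acetoxymethyl group as the reference group. The endo meta path ends at `CO[C@@H]1C=CC[C@H](COC(C)=O)O1`, the endo ortho path at `CO[C@H]1C=CCO[C@H]1COC(C)=O`, the exo ortho path at `CO[C@H]1C=CCO[C@@H]1COC(C)=O` and the exo meta path at `CO[C@H]1C=CC[C@H](COC(C)=O)O1`.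

The forecaster reasoned that the methoxy group would feed electron density through the diene and make C7 the nucleophilic end. It reasoned that C2 would be the electrophilic end of the aldehyde and that O4 would be its nucleophilic end. The forecaster expected that the meta pairing would line up donor with acceptor at both new bonds. The forecaster judged that the ortho pairing would be electronically mismatched. The forecaster expected that both meta paths would have barriers well below those of both ortho paths. Within each pairing the forecaster expected that the endo form would lie slightly below the exo form. The forecaster thought that the ester group in the endo form would give a small net stabilization with the diene framework.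

The setting, unless another is named: electronic energy, ωB97M-V/def2-TZVP//B3LYP-D3(BJ)/def2-SVP, the gas phase, with a barrier measured from the separated molecules. The blind forecast that the barriers would rise in the order the endo meta path, the exo meta path, the endo ortho path and the exo ortho path holds: in rising order of the barrier in electronic energy above the separated molecules at ωB97M-V/def2-TZVP//B3LYP-D3(BJ)/def2-SVP in the gas phase: the endo meta path, 16.1 kcal/mol; the exo meta path, 17.3 kcal/mol; the endo ortho path, 25.8 kcal/mol; the exo ortho path, 29.6 kcal/mol.

Within the meta pairing, the endo meta path is favoured over the exo meta path, of the paths computed. In numbers, the barrier in electronic energy above the separated molecules at ωB97M-V/def2-TZVP//B3LYP-D3(BJ)/def2-SVP in the gas phase of the exo meta path lies 1.2 kcal/mol above that of the endo meta path. Between the two endo forms, the barrier in electronic energy above the separated molecules at ωB97M-V/def2-TZVP//B3LYP-D3(BJ)/def2-SVP in the gas phase of the endo ortho path lies 9.7 kcal/mol above that of the endo meta path. Across all four paths the calculation gives a range of 13.5 kcal/mol between the lowest and the highest value of the barrier in electronic energy above the separated molecules at ωB97M-V/def2-TZVP//B3LYP-D3(BJ)/def2-SVP in the gas phase in the series.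

What do the four transition states look like? The bond orders are of Wiberg's kind, in the IAO basis and the charges are IAO charges, at B3LYP-D3(BJ)/def2-SVP. Take the endo meta path: C7-C2 stands at 50% of its change in bond order at the transition state of the endo meta path, and C5-O4 stands at 23% of its change in bond order. C7-C2 is further along than C5-O4 at the transition state of the endo meta path, and the transition state of the endo meta path is early. Its exo partner has its own pair of values: C7-C2 stands at 52% of its change in bond order at the transition state of the exo meta path, and C5-O4 stands at 24% of its change in bond order. At the transition state of the exo meta path, C7-C2 is further along than C5-O4, and the transition state of the exo meta path is early.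

The ortho pairing comes next. In the endo form, C5-C2 stands at 46% of its change in bond order at the transition state of the endo ortho path, and C7-O4 stands at 42% of its change in bond order. In addition, the transition state of the endo ortho path is central. For the exo form, C5-C2 stands at 45% of its change in bond order at the transition state of the exo ortho path, and C7-O4 stands at 43% of its change in bond order. At the transition state of the exo ortho path, C5-C2 and C7-O4 are about equally far along, and the transition state of the exo ortho path is central.

The carbonyl oxygen can now be compared across the set. In rising order of the charge on O4 at the transition state: the endo meta path, -0.53 e, and the exo meta path, -0.51 e, about the same; the endo ortho path, -0.44 e, and the exo ortho path, -0.42 e, about the same.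

Does the charge on O4 go along with the barrier here?

Among the four paths, in every pair that differs in both, the lower barrier in electronic energy above the separated molecules at ωB97M-V/def2-TZVP//B3LYP-D3(BJ)/def2-SVP in the gas phase goes with the more negative charge on O4 at the transition state; in two further pairs the barrier differs though that charge does not.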